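`FC(F)[C:2]#[N+:7][S-:6].C[CH:4]=[O:1]`

A difluoromethyl group sits on C2 of the nitrile sulfide `FC(F)[C:2]#[N+:7][S-:6]`, whose C2-N7 triple bond ends at a formally positive N7 that carries a formally negative S6. A methyl group and a hydrogen sit on C4 of acetaldehyde `C[CH:4]=[O:1]`, whose C4-O1 double bond is the carbonyl group. The product as drawn is `C[C@@H:4]1[C:2](C(F)F)=[N:7][S:6][O:1]1`. As drawn, from left to right, this step is a 1,3-dipolar cycloaddition of a nitrile sulfide to a carbonyl group. This way round is one of two ways in which these two partners could add; calculation alone does not settle which way such partners take in an experiment. The product is a neutral five-membered ring of C4, C2, N7, S6 and O1. Two bonds are new: C2-C4 joins the nitrile carbon to the carbonyl carbon, and S6-O1 joins the sulfur to the carbonyl oxygen. No bond breaks. C4-O1 drops to a single bond. C2-N7, triple on the reactant side, is a double bond in the ring. The formal charges on N7 and S6 are gone. C4 bears the methyl group, a hydrogen, O1 and C2, and is drawn with a defined configuration. By reaction energy is meant the difference between the separate, relaxed molecules of the two sides; only the level of the energy changes: the geometries are those of B3LYP-D3(BJ)/def2-SVP; all energies are electronic energies in the gas phase. The reaction energy of this step is -23.5 kcal/mol at B3LYP-D3(BJ)/def2-SVP, -24.2 kcal/mol at B3LYP-D3(BJ)/def2-TZVP, a shift of -0.7 kcal/mol. Within the class, over 63 counted steps, the median shift is +2.9 kcal/mol, with eight of ten between +2.2 kcal/mol and +3.5 kcal/mol; not among those counted, this step lies under that span. On a further step of the class, the estimate of the reaction energy at B3LYP-D3(BJ)/def2-TZVP is the value at B3LYP-D3(BJ)/def2-SVP plus 2.9 kcal/mol; the margin is 0.7 kcal/mol, that span's farthest reach from its median; the margin tells how well the one level can stand in for the other in this class, not how accurate either is. For this step the rule yields -23.5 kcal/mol plus 2.9 kcal/mol, that is -20.6 kcal/mol; the calculation at B3LYP-D3(BJ)/def2-TZVP has -24.2 kcal/mol, a gap of 3.6 kcal/mol, outside the margin. With the geometries unchanged, a better level, ωB97M-V/def2-TZVP, gives this step a reaction energy of -34.8 kcal/mol.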